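Which bonds have to be made and broken between the named atoms in the step `CC(C)(C(=O)O)[CH2:7][CH:4]=O>>CC(C)(C(=O)O)[CH:7]=[C:4]=O.[H][H]`?

The steps of its class are taken from two public data sets and computed anew: those in which the same pattern of bonds between the same elements forms, breaks and changes in order.

H7-H4 forms, and it is the one new bond between two atoms that were apart. C7-H7 breaks and C4-H4 breaks, so two bonds from carbon to hydrogen are lost in the same step. The two departing hydrogens stand on neighbouring carbons, and they leave as one molecule of dihydrogen, `[H][H]`.

What do the two carbons carry in the reactant? The molecule `CC(C)([CH2:7][CH:4]=O)C(=O)O` holds an aldehyde and a carboxylic acid group. C4 is the aldehyde carbon: it bears the carbonyl oxygen, H4 and C7. C7 is a methylene carbon: it bears H7, a second hydrogen, C4 and a quaternary carbon.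

What sits beyond the reacting atoms? The quaternary carbon carries two methyl groups and the carboxylic acid group. These three groups stand on the neighbour of C7, and their bonds take part in none of the changes drawn for this step. The acid's own hydrogen stays in place on its oxygen.

What is new in the product? C7-C4 rises to a double bond, and `CC(C)([CH:7]=[C:4]=O)C(=O)O` is a ketene. C4 now bears C7 and the oxygen alone, with a double bond to each. C7 now bears one hydrogen, and it stays joined to the quaternary carbon.

What shape do the reacting atoms take on the way? At the saddle point C7, H7, H4 and C4 form a ring of four atoms.

Both barriers are electronic energies in the gas phase, counted from the minimum at the reactant end of the path, on geometries from B3LYP-D3(BJ)/def2-SVP.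

This step's barrier is 78.3 kcal/mol at B3LYP/def2-SVP and 78.4 kcal/mol at B3LYP-D3(BJ)/def2-SVP: it moves by +0.1 kcal/mol.

That move has a median of -0.6 kcal/mol in its class (89 steps computed alike) and runs from -1.2 kcal/mol to -0.2 kcal/mol in eight of ten: this step lies over the upper end of that span.

Add the class's median to a barrier at B3LYP/def2-SVP: in eight of ten or more of these steps the sum lay within 0.6 kcal/mol of the barrier at B3LYP-D3(BJ)/def2-SVP; on a next step of the class allow for as much.

This step's own sum, 77.7 kcal/mol, misses its barrier at B3LYP-D3(BJ)/def2-SVP by 0.7 kcal/mol: more than the allowance; with nothing added the two barriers lie 0.1 kcal/mol apart; this step is itself among the 89 steps counted.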